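Start with what is drawn on and next to the reacting atoms in `O=c1o[cH:9][c:8](C(F)(F)F)[cH:5][cH:2]1.c1coc([C:4]#[CH:6])n1>>O=C1O[C@H:9]2[C:8](C(F)(F)F)=[CH:5][C@@H:2]1[C:4](c1ncco1)=[CH:6]2`. The step drawn here, read from left to right, is a Diels-Alder reaction of a 2-pyrone with an alkyne. In the pyrone `O=c1o[cH:9][c:8](C(F)(F)F)[cH:5][cH:2]1`, C2 carries one hydrogen and is bonded to the carbonyl carbon of the lactone. C9, at the other reacting end, carries one hydrogen and is bonded to the ring oxygen. C8 stands next to C9 and bears the trifluoromethyl group, and C5, between C8 and C2, carries one hydrogen. The pyrone ring has six members: C2, C5, C8, C9, the ring oxygen and the carbonyl carbon. As drawn, it holds the carbon-carbon double bonds C2-C5 and C8-C9, joined by the single bond C5-C8.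

In the alkyne `c1coc([C:4]#[CH:6])n1`, C4 bears the five-membered oxazole ring, attached through the ring carbon that lies between its nitrogen and its oxygen. C6 is the terminal carbon and carries one hydrogen. No bond of the oxazole ring changes.

Two new bonds form. C2-C4 joins the pyrone carbon next to the carbonyl to the alkyne carbon that bears the oxazole, and C9-C6 joins the pyrone carbon next to the ring oxygen to the terminal alkyne carbon. C2-C5 drops to a single bond, and C8-C9 drops to a single bond. C5-C8 rises to a double bond. C4-C6 drops from a triple to a double bond.

The product `O=C1O[C@@H:9]2[CH:6]=[C:4](c3ncco3)[C@H:2]1[CH:5]=[C:8]2C(F)(F)F` has a new six-membered carbon ring, made up of C2, C5, C8, C9, C6 and C4, with the carbonyl carbon and oxygen of the lactone bridging C2 and C9. Each of these two bridgehead carbons keeps its hydrogen and now has four single bonds. C4 bears the oxazole ring and C6 its hydrogen on the double bond C4-C6.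

Electronic energies in the gas phase, barriers from the separated molecules; both levels on geometries from B3LYP-D3(BJ)/def2-SVP. At B3LYP/def2-SVP this step's barrier is 25.0 kcal/mol, at B3LYP-D3(BJ)/def2-SVP 15.7 kcal/mol: a move by -9.3 kcal/mol. Eight of ten of the 77 steps of its class computed alike show a move between -11.0 kcal/mol and -8.9 kcal/mol, with a median of -10.0 kcal/mol: this step lies inside that span. The barrier at B3LYP/def2-SVP with the class's median added came within 1.1 kcal/mol of the barrier at B3LYP-D3(BJ)/def2-SVP in eight of ten or more of these steps: allow for as much on a next step of the class. For this step too the sum came within the allowance: 15.0 kcal/mol, 0.7 kcal/mol from its barrier at B3LYP-D3(BJ)/def2-SVP; taken as it is, the barrier at B3LYP/def2-SVP misses that at B3LYP-D3(BJ)/def2-SVP by 9.3 kcal/mol; this step is one of the 77 steps counted.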